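What could a forecaster know before any calculation? It had the structures and the bonds that change, and it had no number of any kind. The step as drawn is `CC[C@H:2]([C:3]#[CH:5])[O:9][S:6]C>>CC[CH:2]=[C:3]=[CH:5][S@@:6](C)=[O:9]`. As drawn, from left to right, this step is a [2,3]-sigmatropic rearrangement of a propargylic sulfenate to an allenyl sulfoxide.

What can be read off the drawing? On the left, C2 carries the ethyl group, a hydrogen, the alkyne and O9. O9 is joined to S6, and S6 bears a methyl group. C5 is the alkyne terminus, and C5-C3 is drawn as a triple bond. On the right, C5-S6 forms and C2-O9 breaks. C3-C2 gains double-bond character, O9-S6 rises to a double bond, and C5-C3 is drawn double, so C2, C3 and C5 make up an allene. The reacting atoms form a ring of five at the transition state. The drawing leaves three things open: how high the barrier stands, how long the two changing bonds are at the top, and how far the passage has gone there.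

What would someone holding only these drawings say? The forecaster reasoned that the sulfur lone pair would be a soft nucleophile well suited to the alkyne terminus. It thought the oxygen-sulfur bond of the sulfenate weak and the new sulfur-oxygen double bond strong. The ethyl group should stabilise partial positive character on C2 as the carbon-oxygen bond loosens. The methyl group should help sulfur act as a donor. The forecaster concluded that these features would lower the barrier. It expected a product much more stable than the reactant, so it reasoned that the transition state would come early. It expected the breaking bond to be stretched only in part, and it expected the forming bond to stay long.

Each of these claims needs a number, and energies come next: energies are given in electronic energy at ωB97M-V/def2-TZVP//B3LYP-D3(BJ)/def2-SVP in the gas phase and a barrier is counted from the minimum at the reactant end of the path, unless something else is named. The two ends of the path are the place to start, and the step carries a -4.6 kcal/mol reaction energy at ωB97M-V/def2-TZVP//B3LYP-D3(BJ)/def2-SVP in the gas phase, in electronic energy, between the minima at the two ends of the path. Does anything stop on the way between them? The path has a single stage. How high is the climb? The calculation gives a barrier of 20.7 kcal/mol at ωB97M-V/def2-TZVP//B3LYP-D3(BJ)/def2-SVP in the gas phase, in electronic energy, above the minimum at the reactant end of the path. The blind forecast of 17.0 kcal/mol for the barrier in electronic energy above the minimum at the reactant end of the path at ωB97M-V/def2-TZVP//B3LYP-D3(BJ)/def2-SVP in the gas phase proved 3.7 kcal/mol too low.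

Now the geometry, and the breaking bond deserves the opening question. How far has it stretched? The optimised structures have a C2-O9 distance of 1.44 Å at the reactant end of the path and a C2-O9 distance of 1.90 Å at the transition state. The forecast of 1.95 Å for C2-O9 proved 0.05 Å too long, which counts as a hit.

The forming bond needs a reference point of its own. The computed path has a C5-S6 distance of 1.85 Å at the product end of the path and a C5-S6 distance of 2.36 Å at the transition state. The forecast of 2.45 Å for C5-S6 proved 0.09 Å too long, which counts as a hit.

Distances alone give no scale for the passage, so what else has to be known? The electronic side comes next, and bond orders are Wiberg bond orders in the IAO basis and charges are IAO charges, at B3LYP-D3(BJ)/def2-SVP. The saddle point has C2-O9 with a bond order of 0.46 at the transition state and C5-S6 with a bond order of 0.37. The three remaining bonds of the ring stand at C3-C2 with a bond order of 1.36, O9-S6 with a bond order of 1.12 and C5-C3 with a bond order of 2.41.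

What of the oxygen-sulfur pair? The reactant end has a charge of -0.51 e on O9 at the reactant end of the path and a charge of 0.33 e on S6. The saddle point has a charge of -0.66 e on O9 at the transition state and a charge of 0.66 e on S6.

And the motion across the top? The structure has a single imaginary frequency of 295i cm-1. C2-O9 makes up 60% of the stretching of the two forming and breaking bonds in the imaginary mode, and C5-S6 makes up 40% of the stretching of the two forming and breaking bonds in the imaginary mode.

How far along is the passage, then? C2-O9 stands at 51% of its change in bond order at the transition state, and C5-S6 stands at 45% of its change in bond order. The two forming and breaking bonds have made 48% of their change in bond order on average, with a synchronicity of 0.94 at the transition state. The blind forecast that the transition state would be early does not hold: this is a central transition state.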